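The bonds that have to be broken in `Brc1ccc([C:8]2=[CH:5][CH2:1][C:6](=[O:9])[CH2:7]2)cc1>>[O+:9]#[C-:6].Brc1ccc([C:8]([CH:5]=[CH2:1])=[CH2:7])cc1` are C1-C6 and C7-C6, and both end at one atom, the carbonyl carbon C6. The step drawn here, read from left to right, is a cheletropic loss of carbon monoxide from a cyclic ketone to a diene. The reactant is the ketone `[O:9]=[C:6]1[CH2:1][CH:5]=[C:8](c2ccc(Br)cc2)[CH2:7]1`, whose ring holds five carbon atoms, in the order C6, C1, C5, C8, C7 around the ring. The products are carbon monoxide `[C-:6]#[O+:9]`, made up of C6 and O9, and the diene `[CH2:1]=[CH:5][C:8](=[CH2:7])c1ccc(Br)cc1`, whose chain of four carbon atoms runs C1, C5, C8, C7. No pair of atoms that stands apart in the ketone ends up bonded in either product.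

C6 carries O9 as its carbonyl oxygen and has C1 and C7 as its two ring neighbours. Both neighbours are methylene groups, and neither bears a substituent. C1 stands next to C5, a ring carbon with one hydrogen. C7 stands next to C8, the ring carbon that bears the para-bromophenyl group. C5 and C8 are joined by the one double bond of the ring. The substitution is thus one-sided: the aryl group sits on C8, and C5 carries only hydrogen. Of the two methylene carbons attached to C6, C7 is one bond from the aryl-bearing carbon and C1 is one bond from the carbon with the hydrogen.

Four further bonds change in the same step. C1-C5 rises to a double bond, C8-C7 rises to a double bond, and C5-C8 drops to a single bond. C6-O9, drawn double in the ketone, is drawn triple in carbon monoxide, with a formal positive charge on O9 and a formal negative charge on C6. No hydrogen moves, and no bond of the aryl ring changes. The bromine stays para to the bond that joins the aryl ring to C8. In the diene, C5 and C8 are the two inner carbons, C8 bearing the aryl group, while C1 and C7 are the methylene ends. One molecule of the ketone gives two product molecules, and C6 and O9 leave as a unit.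

At B3LYP-D3(BJ)/def2-SVP in the gas phase: electronic energies, counted from the minimum at the reactant end of the path; a bond's progress is the share made of its change in Wiberg bond order between the path's two ends. 54.4 kcal/mol is the barrier, +30.4 kcal/mol the reaction energy. The saddle point in numbers: C1-C6 2.17 Å (bond order 0.38) and C7-C6 2.08 Å (bond order 0.44). At the saddle point the two breaking bonds have come 58% of their way on the mean; its class, 333 steps computed alike, has a median of 58%, with eight of ten from 56% to 60%: this step lies inside that span. These steps split at their median reaction energy, +28.4 kcal/mol: the less uphill half has its saddle points at a median of 57%, the other half at 58%: within a point of each other: in this class the two halves do not part; this step is of the more uphill half. Its class beside two others computed alike, in the order of their median reaction energies; each gives that median and the median of how far the bonds have come at the saddle points: a 1,3-dipolar cycloaddition of a nitrile oxide to an alkyne, 118 steps: -76.2 kcal/mol, 18%; a four-electron ring opening of a 2H-oxete, 209 steps: -27.6 kcal/mol, 48%; this step's class, 333 steps: +28.4 kcal/mol, 58%. Eight of ten or more of the steps of this step's class keep within 2 points of its median; allow for as much on a next step of the class. For steps of this kind the more reliable ωB97M-V/def2-TZVP puts the reaction energy about 4 kcal/mol lower than B3LYP-D3(BJ)/def2-SVP does, which would make it about +26 kcal/mol for this step. At ωB97M-V/def2-TZVP the median reaction energy for this step's class would be about +24 kcal/mol in place of +28.4 kcal/mol.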